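On seeing the structures, the forecaster thought of a rearrangement in which six atoms change their bonding in one cyclic array. Let us put the reactant on the board, `CC(=O)O/[CH:2]=[CH:9]\[O:8][CH2:5][CH:6]=[CH2:1]`, and beside it the product, `CC(=O)O[C@@H:2]([CH2:1][CH:6]=[CH2:5])[CH:9]=[O:8]`. Read along the chain: C2 carries the acetoxy group and is doubly bonded to C9. C9 is tied to O8, O8 to the methylene carbon C5, and then come C6 and the terminal carbon C1. C2-C1 forms and O8-C5 breaks. On the product side C9 and O8 make up an aldehyde group, and the allyl unit hangs on C2 by way of C1.

We are asked about the path through a boat-shaped ring of six reacting atoms. The forecaster reasoned that the two fragments would eclipse each other in the boat, so that the barrier should lie above what a chair would ask. It thought of the ester oxygen on C2 as a donor that should stabilise the saddle point somewhat. The forecaster judged that the boat penalty would outweigh this benefit, and it guessed its barrier from a bare parent system with both corrections applied.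

For the geometry, the forecaster expected a stretched carbon-oxygen bond and a carbon-carbon contact that would still be long. It reasoned that the boat and the acetoxy donor should both push toward a dissociative arrangement, so it would keep the forming bond long. The forecaster pictured breaking and forming as about equally advanced, so it expected a central saddle point.

Now we turn to the calculation, geometry to begin with. The optimised saddle point has a single imaginary frequency of 387i cm-1, and the path has a single stage. We start with the new carbon-carbon bond. The saddle point shows C2-C1 measuring 2.46 Å at the transition state, on its way to C2-C1 measuring 1.53 Å at the product end of the path. On that distance, the blind forecast of 2.28 Å for C2-C1 at the transition state was 0.18 Å too short.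

Next we look at the bond to oxygen. It starts with O8-C5 measuring 1.43 Å at the reactant end of the path, and the calculation finds O8-C5 measuring 2.05 Å at the transition state. The forecast of 1.96 Å for O8-C5 was 0.09 Å too short, which counts as a hit.

How high is the climb? A word on conventions before we write anything down: energies are given in electronic energy at ωB97M-V/def2-TZVP//B3LYP-D3(BJ)/def2-SVP in the gas phase, unless something else is named, and a barrier is counted from the minimum at the reactant end of the path. For this boat path we obtain a barrier in electronic energy above the minimum at the reactant end of the path at ωB97M-V/def2-TZVP//B3LYP-D3(BJ)/def2-SVP in the gas phase that comes to 33.8 kcal/mol. As to the height, the blind forecast of 32.0 kcal/mol for the barrier in electronic energy above the minimum at the reactant end of the path at ωB97M-V/def2-TZVP//B3LYP-D3(BJ)/def2-SVP in the gas phase was 1.8 kcal/mol too low, which counts as a hit. The other end of the path lies at a reaction energy in electronic energy between the minima at the two ends of the path at ωB97M-V/def2-TZVP//B3LYP-D3(BJ)/def2-SVP in the gas phase that comes to -20.2 kcal/mol.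

What remains is where on the path the saddle point stands. For this we need bond orders, and here charges are IAO charges and bond orders are Wiberg bond orders in the IAO basis, at B3LYP-D3(BJ)/def2-SVP. The two bonds that form and break appear as C2-C1 with a bond order of 0.27 at the transition state and O8-C5 with a bond order of 0.33. Around the rest of the ring we read C9-O8 with a bond order of 1.46, C5-C6 with a bond order of 1.45 and C2-C9 with a bond order of 1.43, and the sixth is C6-C1 with a bond order of 1.53. Turned into progress, C2-C1 has covered 27% of the way to its product bond order, while O8-C5 has covered 64% of the way to its product bond order. O8-C5 is further along than C2-C1 at the transition state, and the ring as a whole has a synchronicity of 0.60 at the transition state. Breaking and forming are thus less evenly advanced than the forecaster pictured. In the imaginary mode both bonds move: of the stretching of the two forming and breaking bonds in the imaginary mode, O8-C5 makes up 54%. The charge on the oxygen goes from -0.33 e on O8 at the reactant end of the path to -0.42 e on O8 at the transition state. We close with the average of the two: on average the two forming and breaking bonds stand at 46% of their change in bond order. Regarding the position of the saddle point, the blind forecast that the transition state would be central holds: this is a central transition state.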